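The reactant `C[C@@:7]12C[C@@H](C(N)=O)[C@@H:1]([CH:4]=[N:5]1)[N:8]=[N:9]2` is a bicycle with two bridgehead carbons, C7 and C1. C7 carries a methyl group and C1 carries a hydrogen. A primary amide group stands on the ring carbon bonded to C1, and that carbon is joined through a methylene group to C7. Three two-atom bridges link the bridgeheads: the amide-bearing carbon with the methylene group, C4 and N5 joined by a double bond, and N8 and N9 joined by a double bond. C4 is bonded to C1 and N5 to C7, while N8 is bonded to C1 and N9 to C7, so each ring of the bicycle has six atoms.

The reaction as drawn is `C[C@@:7]12C[C@@H](C(N)=O)[C@@H:1]([CH:4]=[N:5]1)[N:8]=[N:9]2>>C[C:7]1=[N:5][CH:4]=[CH:1][C@H](C(N)=O)C1.[N:8]#[N:9]`. Reading across the arrow, C7-N9 breaks and N8-C1 breaks, which frees the nitrogen bridge from both bridgeheads. N9-N8 rises to a triple bond in the departing molecule `N#N`. The six-membered ring that remains in `C[C:7]1=[N:5][CH:4]=[CH:1][C@H](C(N)=O)C1` runs through C7, N5, C4, C1, the amide-bearing carbon and the methylene group. In that ring C7-N5 rises to a double bond, C1-C4 rises to a double bond, and C4-N5 drops to a single bond. The two new double bonds therefore flank N5 and C4 in a chain of four atoms. The methyl group stays on C7 and the amide group stays on its carbon, and no bond to either group changes. C7 and C1 are stereocentres in the reactant and doubly bonded carbons in the product, whereas the amide-bearing carbon remains a stereocentre.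

Each number in a solvent rests on single points at the gas-phase geometries, in electronic energy at B3LYP-D3(BJ)/def2-SVP, and is set against the gas phase; the barrier is counted from the minimum at the reactant end of the path; up to 0.5 kcal/mol counts as about the same. Between the bicycle and the two products, the calculation finds a barrier of 6.8 kcal/mol in the gas phase. Acetonitrile raises the barrier by 1.9 kcal/mol in the conductor-like model and raises it by 2.3 kcal/mol in SMD. Toluene raises the barrier by 1.0 kcal/mol in the conductor-like model and raises it by 1.0 kcal/mol in SMD. Acetonitrile leaves the barrier 0.9 kcal/mol above where toluene leaves it, both in the conductor-like model. The charges are IAO charges. The labelled atoms are the bridgehead carbons C7 and C1, the bridge atoms C4 and N5, and the bridge nitrogens N8 and N9, and at them C7-N9 and N8-C1 break, C7-N5 and C1-C4 rise to double bonds, C4-N5 drops to a single bond, and N9-N8 rises to a triple bond. At the transition state the labelled atoms bear about as much charge, signs aside, as at the reactant end of the path. Take 100 steps computed alike whose labelled atoms bear about as much charge, signs aside, at the transition state: acetonitrile in the conductor-like model lowers the barrier in 51 of them, leaves it about the same in 33 and raises it in 16; this step is among the 16 with the higher barrier; in SMD acetonitrile raises this step's barrier.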